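`C[C:3](C)=[S+:8][O-:2].CC(=O)[C:1]#[CH:7]`

At the saddle point the reacting atoms form a ring of five atoms: C3, S8, O2, C7 and C1. The partners are `C[C:3](C)=[S+:8][O-:2]` and `[CH:7]#[C:1]C(C)=O`, and the product is `CC(=O)[C:1]1=[CH:7][O:2][S:8][C:3]1(C)C`, with the acetyl group on C1 and two methyl groups on C3. C3-C1 and O2-C7 are the new bonds. C3-S8 drops to a single bond, and the triple bond C1-C7 is a double bond as drawn in the product. The saddle point and the minima on both sides were optimised at B3LYP-D3(BJ)/def2-SVP, and every other level named here is a single point on those geometries.

What has to be known before anyone quotes a barrier for this step? How high is it at the level of its own geometry, and what do the other levels give on those structures? Energies are given in electronic energy at B3LYP-D3(BJ)/def2-SVP in the gas phase, unless something else is named, and a barrier is counted from the separated molecules. The step has a barrier of 4.4 kcal/mol in electronic energy above the separated molecules at B3LYP-D3(BJ)/def2-SVP in the gas phase. Is that number tied to its level? The first single point, with the same basis set, gives a barrier of 13.5 kcal/mol in electronic energy above the separated molecules at B3LYP/def2-SVP//B3LYP-D3(BJ)/def2-SVP in the gas phase. With the basis set changed, the step has a barrier of 4.9 kcal/mol in electronic energy above the separated molecules at B3LYP-D3(BJ)/6-31G(d)//B3LYP-D3(BJ)/def2-SVP in the gas phase. Three levels with other functionals remain. The first of them yields a barrier of 3.5 kcal/mol in electronic energy above the separated molecules at PBE0-D3(BJ)/def2-SVP//B3LYP-D3(BJ)/def2-SVP in the gas phase. The second brings a barrier of 10.5 kcal/mol in electronic energy above the separated molecules at M06-2X/6-311+G(d,p)//B3LYP-D3(BJ)/def2-SVP in the gas phase. The third has a barrier of 19.4 kcal/mol in electronic energy above the separated molecules at ωB97X-D/def2-TZVP//B3LYP-D3(BJ)/def2-SVP in the gas phase.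

What of the energy between the two sides of the step, the open ring partners on one side and the product on the other? The step comes out with a -68.0 kcal/mol reaction energy in electronic energy between the separate, relaxed molecules of the two sides at B3LYP-D3(BJ)/def2-SVP in the gas phase. The first two single points bring a -59.8 kcal/mol reaction energy in electronic energy between the separate, relaxed molecules of the two sides at B3LYP/def2-SVP//B3LYP-D3(BJ)/def2-SVP in the gas phase and a -66.7 kcal/mol reaction energy in electronic energy between the separate, relaxed molecules of the two sides at B3LYP-D3(BJ)/6-31G(d)//B3LYP-D3(BJ)/def2-SVP in the gas phase. Next stand a -74.8 kcal/mol reaction energy in electronic energy between the separate, relaxed molecules of the two sides at PBE0-D3(BJ)/def2-SVP//B3LYP-D3(BJ)/def2-SVP in the gas phase and a -65.2 kcal/mol reaction energy in electronic energy between the separate, relaxed molecules of the two sides at M06-2X/6-311+G(d,p)//B3LYP-D3(BJ)/def2-SVP in the gas phase. Last comes a -52.8 kcal/mol reaction energy in electronic energy between the separate, relaxed molecules of the two sides at ωB97X-D/def2-TZVP//B3LYP-D3(BJ)/def2-SVP in the gas phase.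

A careful reader still has to ask how far each barrier lies from the one at the level of the geometry. Take the single points in the same order. For the first, set against B3LYP-D3(BJ)/def2-SVP, B3LYP/def2-SVP//B3LYP-D3(BJ)/def2-SVP raises the barrier, counted from the separated molecules, by 9.1 kcal/mol, both in electronic energy in the gas phase. For the second, set against B3LYP-D3(BJ)/def2-SVP, B3LYP-D3(BJ)/6-31G(d)//B3LYP-D3(BJ)/def2-SVP moves the barrier, counted from the separated molecules, by 0.5 kcal/mol, which counts as about the same, both in electronic energy in the gas phase. For the third, set against B3LYP-D3(BJ)/def2-SVP, PBE0-D3(BJ)/def2-SVP//B3LYP-D3(BJ)/def2-SVP moves the barrier, counted from the separated molecules, by 0.9 kcal/mol, which counts as about the same, both in electronic energy in the gas phase. For the fourth, set against B3LYP-D3(BJ)/def2-SVP, M06-2X/6-311+G(d,p)//B3LYP-D3(BJ)/def2-SVP raises the barrier, counted from the separated molecules, by 6.1 kcal/mol, both in electronic energy in the gas phase. For the fifth, set against B3LYP-D3(BJ)/def2-SVP, ωB97X-D/def2-TZVP//B3LYP-D3(BJ)/def2-SVP raises the barrier, counted from the separated molecules, by 15.0 kcal/mol, both in electronic energy in the gas phase.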